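How far along its path does the saddle point of this step lie, and where does that place it among steps of its kind?

Let us begin at the reactant end of the path, before any bond has started to change, and write the step out: `CC(C)C[C:1]1=[C:7](C#N)[C@@H:8]2O[C@H:2]1[CH:9]=[CH:3]2>>CC(C)C[C:1]#[C:7]C#N.o1[cH:8][cH:3][cH:9][cH:2]1`

The step drawn here, read from left to right, is a retro-Diels-Alder loss of an alkyne from a 7-oxanorbornadiene to a furan.

Take the reactant `CC(C)C[C:1]1=[C:7](C#N)[C@H:8]2[CH:3]=[CH:9][C@@H:2]1O2` atom by atom. Going round it, six carbons form a ring: C1, C7, C8, C3, C9 and C2. C8 and C2 are the two bridgehead carbons, each with one hydrogen, and a single oxygen links them across that ring. The oxygen closes two five-membered rings, one through C1 and C7, the other through C3 and C9. Between the bridgeheads run two carbon-carbon double bonds, C1-C7 on one side and C3-C9 on the other.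

Now look at what the reacting atoms carry. C1 bears an isobutyl group, joined through its methylene end. C7 bears a cyano group. Neither C1 nor C7 has a hydrogen, whereas C3 and C9 each bear one. C7 is bonded to the bridgehead C8, and C1 to the bridgehead C2, so each group stands one atom away from a bridgehead.

Which bonds have to go? Two single bonds break: C8-C7 and C2-C1. Each joins a bridgehead to the substituted double bond, and the two are different as drawn: C8-C7 ends at the carbon with the cyano group, C2-C1 at the carbon with the isobutyl group. No pair of atoms that was apart becomes bonded.

Once both are gone, C1 and C7 leave as one molecule, `CC(C)C[C:1]#[C:7]C#N`, an alkyne with the isobutyl group on C1 and the cyano group on C7. C8, C3, C9, C2 and the oxygen remain as the five-membered ring of furan, `c1ccoc1`, and the four hydrogens on those carbons stay where they were.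

Other bonds change their order as drawn. C1-C7 rises to a triple bond. C8-C3 rises to a double bond, C9-C2 rises to a double bond, and C3-C9 drops to a single bond.

How far have C8-C7 and C2-C1 come at the saddle point, and where does that stand within the class?

A bond's progress is the share made of its change in Wiberg bond order from end to end of the path; the energies, electronic, in the gas phase, at B3LYP-D3(BJ)/def2-SVP, count from the minimum at the reactant end of the path.

31.1 kcal/mol up to the saddle point, +6.3 kcal/mol from end to end of the path.

At the saddle point C8-C7 measures 2.31 Å (bond order 0.30) and C2-C1 measures 2.00 Å (bond order 0.47).

On the mean the two breaking bonds have come 59% of their way at the saddle point; the 224 steps of its class computed alike show a median of 60%, eight of ten between 59% and 63%: this step lies at the lower edge of that span, within a point of its end.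

These steps split at their median reaction energy, +11.2 kcal/mol: the less uphill half has its saddle points at a median of 60%, the other half at 61%: within a point of each other: in this class the two halves do not part; this step is of the less uphill half.

Beside two other classes computed alike, from the most downhill on, each with its median reaction energy and the median of how far the bonds have come at its saddle points: a diimide reduction of an alkene, 231 steps: -71.4 kcal/mol, 21%; a concerted [3,3] rearrangement of an O-allylic thiono compound to the S-allylic thiolo compound, 205 steps: -11.7 kcal/mol, 42%; this step's class, 224 steps: +11.2 kcal/mol, 60%.

A next step of this step's class has 3 points to allow for around the class's median: eight of ten or more of its steps keep within that. On the same geometries the more reliable ωB97M-V/def2-TZVP gives this step a barrier of 38.7 kcal/mol and a reaction energy of +11.9 kcal/mol. At ωB97M-V/def2-TZVP the median reaction energy for this step's class would be about +14 kcal/mol in place of +11.2 kcal/mol.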